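In the step `CO[C:5](=[O:9])[N-:7][N+:3]#[C:4]c1ccccc1>>CO[c:5]1[o:9][c:4](-c2ccccc2)[n:3][n:7]1`, where does the transition state lie between reactant and product, and how high is the barrier to it?

As drawn, from left to right, this step is a ring closure of an N-acyl nitrile imine to a 1,3,4-oxadiazole. The ring closes through the carbonyl oxygen of the alkoxycarbonyl group on nitrogen, not through that group's alkoxy oxygen.

Start with the reactant as drawn. N7 carries the negative charge and N3 the positive one. N3 is triply bonded to C4, and C4 bears the phenyl ring. N7 is also bonded to C5, the carbon that holds the methoxy group and the carbonyl oxygen O9. The drawing has one bond to form, C4-O9, and none to break. In the product, C5-O9 drops to a single bond, C4-N3 drops to a double bond and N7-C5 gains double-bond character.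

Bond orders are Wiberg bond orders in the IAO basis and charges are IAO charges, at B3LYP-D3(BJ)/def2-SVP. How far has C4-O9 come at the saddle point, and what has happened by then to the neighbouring bonds, including the triple bond C4-N3? Does charge on either end of the new bond shift on the way there?

The optimised saddle point has C4-O9 measuring 2.23 Å at the transition state, and the path ends with C4-O9 measuring 1.38 Å at the product end of the path. The new bond stands at C4-O9 with a bond order of 0.23 at the transition state, and C4-O9 has covered 19% of the way to its product bond order. Around it, the calculation has C5-O9 with a bond order of 1.55, N7-C5 with a bond order of 1.19 and C4-N3 with a bond order of 2.18. This is an early transition state, and the path runs in one stage.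

For the charges, C4 carries 0.10 e on C4 at the reactant end of the path and then 0.21 e on C4 at the transition state. O9 carries -0.49 e on O9 at the reactant end of the path and then -0.48 e on O9 at the transition state.

That leaves the energy. What follows is electronic energy at ωB97M-V/def2-TZVP on geometries from B3LYP-D3(BJ)/def2-SVP in the gas phase, with each barrier counted from the reactant at its lowest located minimum, wherever nothing else is named. To reach the saddle point, the reactant has to cross a barrier of 9.8 kcal/mol in electronic energy above the reactant at its lowest located minimum at ωB97M-V/def2-TZVP//B3LYP-D3(BJ)/def2-SVP in the gas phase. The step ends with a -30.6 kcal/mol reaction energy in electronic energy between the reactant and the product, each at its lowest located minimum at ωB97M-V/def2-TZVP//B3LYP-D3(BJ)/def2-SVP in the gas phase.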